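Both reactions join the same aryl azide, `[N-]=[N+]=Nc1ccc(F)cc1`, to a terminal alkyne, and only the group on the alkyne differs. The hydroxymethyl member is drawn as `Fc1ccc([N:8]=[N+:6]=[N-:9])cc1.OC[C:1]#[CH:3]>>OC[c:1]1[n:9][n:6][n:8](-c2ccc(F)cc2)[cH:3]1`, the bromo member as `Fc1ccc([N:8]=[N+:6]=[N-:9])cc1.Br[C:1]#[CH:3]>>Fc1ccc(-[n:8]2[n:6][n:9][c:1](Br)[cH:3]2)cc1`. In each, the bonds N8-C3 and N9-C1 form. The product of each is a triazole, a ring of five atoms. N8 carries the fluorophenyl ring, and C3 carries the alkyne's hydrogen. The one change sits on C1, an atom that gains a bond. There the bromo member has bromine attached directly, and the hydroxymethyl member has a saturated carbon between the hydroxyl and C1.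

From the structures the forecaster reasoned that the azide would act as the electron-rich partner and the alkyne as the electron-poor one. It expected a bromine on the alkyne carbon to withdraw strongly and to polarize the triple bond. C3 should then be left electron-poor and well matched to N8. The forecaster judged that the hydroxymethyl group would withdraw only weakly behind its saturated carbon. The forecaster concluded that the bromo member would have the lower barrier, and it expected a gap of definite size between the two.

Throughout, energies are given in electronic energy at ωB97M-V/def2-TZVP//B3LYP-D3(BJ)/def2-SVP in the gas phase and a barrier is counted from the separated molecules, unless something else is named. On the direction of the effect, the blind forecast that the bromo member would have the lower barrier does not hold: the barrier in electronic energy above the separated molecules at ωB97M-V/def2-TZVP//B3LYP-D3(BJ)/def2-SVP in the gas phase for the hydroxymethyl member, 18.6 kcal/mol, is lower than that for the bromo member, 20.7 kcal/mol. The blind forecast of 2.0 kcal/mol for the gap by which the bromo member would lie below the other, both barriers taken in electronic energy above the separated molecules at ωB97M-V/def2-TZVP//B3LYP-D3(BJ)/def2-SVP in the gas phase, came out 4.1 kcal/mol too large. Set side by side, the barrier in electronic energy above the separated molecules at ωB97M-V/def2-TZVP//B3LYP-D3(BJ)/def2-SVP in the gas phase of the bromo member lies 2.1 kcal/mol above that of the hydroxymethyl member.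

How long is the new bond at C1, the atom that bears the change? N9-C1 at the transition state of the hydroxymethyl member, 2.17 Å, is shorter than that bond at the transition state of the bromo member, 2.21 Å. The other forming bond and the progress of both come next, and for these bond orders are Wiberg bond orders in the IAO basis, at B3LYP-D3(BJ)/def2-SVP. The two members are about the same in the N8-C3 distance, the mean share of their change in bond order that the two forming bonds have made and the synchronicity, all at the transition state.

Each member can also be read on its own. N9-C1 at the transition state of the hydroxymethyl member, 2.17 Å, is shorter than N8-C3, 2.21 Å, and N9-C1 and N8-C3 are about equally far along at the transition state of the hydroxymethyl member. N8-C3 at the transition state of the bromo member, 2.19 Å, and N9-C1, 2.21 Å, are about the same, and N8-C3 and N9-C1 are about equally far along at the transition state of the bromo member. Along the path, the transition state is early in both members.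

At the product end of the step, the reaction energy in electronic energy between the separate, relaxed molecules of the two sides at ωB97M-V/def2-TZVP//B3LYP-D3(BJ)/def2-SVP in the gas phase for the hydroxymethyl member, -73.6 kcal/mol, is higher than that for the bromo member, -75.5 kcal/mol. One further pair of barriers remains: the barrier in electronic energy above the separated molecules at B3LYP-D3(BJ)/def2-SVP in the gas phase for the hydroxymethyl member, 12.0 kcal/mol, is lower than that for the bromo member, 15.5 kcal/mol.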